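Groups on the reacting atoms, read off the drawing: `o1c(nc(n1)-c1ccccc1)[C:9](=[CH2:8])[C@H](CCCC)O.C[C:5](C)C>>[C:5]([CH2:8][C:9]([C@@H](O)CCCC)c1onc(-c2ccccc2)n1)(C)(C)C`. Note to self: keep the labels straight, because only the reacting atoms carry them. C8 is a methylene end, bearing two hydrogens and nothing else. Its neighbour C9 carries an oxadiazole ring and a carbon that bears the hydroxyl group and a butyl chain. That ring is five-membered and has a phenyl group on it. C5 is the radical carbon of the tert-butyl radical, with three methyl groups on it. The step is an attack of a carbon radical on the methylene end of a vinyl arene.

One bond forms, C8-C5. C8-C9 falls to a single bond, and in the product the radical centre is C9. Two things to pin down at the transition state: how long is C8-C5 there, and how long is C8-C9 compared with the two drawn structures?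

The optimised structures have C8-C5 of length 2.38 Å at the saddle and a C8-C5 distance of 1.55 Å at the product end of the path. The neighbouring bond comes out with C8-C9 measuring 1.33 Å at the path's start, a C8-C9 distance of 1.35 Å at the transition state and a C8-C9 distance of 1.49 Å at the product end of the path.

Now the energies. For these, the scale is gas-phase electronic energy, from the complex of the two partners. The origin of structures and energies is OrbMol v2, which is a neural network potential. How high is the barrier for bringing the tert-butyl radical onto C8? The computation gives a barrier of 1.2 kcal/mol. And where does the step finish, with the new bond made and the radical on C9? The step comes with a reaction energy of -30.6 kcal/mol, from the first minimum to the last. One conformer and arrangement of the partners was followed, and a lower one may exist. The potential was built to copy ωB97M-V with def2-TZVPD.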